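A four-membered ring: that is what the forecaster thought on seeing the two structures. I set them down for myself. The reactant is `[H]/N=[C:4](/C)[O:3][C:1](C#N)=[CH2:2]`. The product is `[H]/N=[C:4](/C)[CH2:2][C:1](C#N)=[O:3]`.

I read the drawings. In the reactant C4 carries an imine nitrogen and a methyl group and is bonded to O3. O3 is bonded to C1. C1 carries the cyano group and a double bond to the methylene carbon C2. In the product C4 is bonded to C2, and C1 has a double bond to O3. So C4-O3 breaks. C4-C2 forms. C1-C2 drops to a single bond. C1-O3 rises to a double bond. The reacting atoms C4, O3, C1 and C2 make a ring of four.

Now the forecaster's reasoning. The forecaster judged that a shift through four centres would be orbitally unfavourable and should cost a lot of energy. It reasoned that the substituents should soften this. The forecaster pictured C4 taking on positive character, spread onto its nitrogen, as the bond to oxygen stretched. It thought that the cyano group and the leaving oxygen would let the other three atoms carry enolate-like negative charge. The forecaster concluded that such polarisation should bring the barrier down from that of an unsubstituted shift, and that it would remain a high-energy arrangement.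

On the look of the transition state, the forecaster expected a strongly exothermic step, which should pull the saddle point toward the reactant. It reasoned that the small ring would force both partial bonds to be developed at once. The forecaster guessed central. It expected the breaking bond to be stretched and the forming bond to be the somewhat longer of the two.

Geometry comes next for me. The saddle point shows lengths of 2.17 Å for C4-O3 and 2.37 Å for C4-C2 at the transition state.

I need one convention for what comes next: by bond order is meant the Wiberg bond order in the IAO basis, by charge the IAO charge, at B3LYP-D3(BJ)/def2-SVP on the data set's geometries. Across the ring I find C4-O3 with a bond order of 0.24 at the transition state and C4-C2 with a bond order of 0.25. The other two sides of the ring are C1-C2 with a bond order of 1.39 and C1-O3 with a bond order of 1.44. On how far each has come: C4-O3 has made 76% of its change in bond order, and C4-C2 has made 26% of its change in bond order. I commit to that comparison: at the transition state, C4-O3 is further along than C4-C2. And the two as a pair: on average the two forming and breaking bonds stand at 51% of their change in bond order at the transition state.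

What of the polarisation? The calculation gives a charge of 0.36 e on C4. Its two neighbours across the ring carry a charge of -0.47 e on C2 and a charge of -0.48 e on O3.

Now I need energies, and a convention for them: what follows is electronic energy at B3LYP-D3/TZVP in the gas phase wherever nothing else is named, with each barrier counted from the reactant as the data set optimised it on its own. The saddle point and the energies, at B3LYP-D3/TZVP, come from the RGD1 data set, which assigned the saddle point to this reaction with a trained classifier and reports no path followed from it at a DFT level; ours, on the data set's geometries, are the bond orders and charges, at B3LYP-D3(BJ)/def2-SVP. The data set lists this step in the opposite direction: the side told here as the reactant is the one that it lists as the product, and the barrier told here is counted from the data set's own energies of the saddle point and of that side.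

How high is the saddle point? The calculation gives a barrier in electronic energy at B3LYP-D3/TZVP in the gas phase (above the reactant as the data set optimised it on its own) that comes to 52.3 kcal/mol. For the two sides of the step it gives a -5.5 kcal/mol reaction energy in electronic energy at B3LYP-D3/TZVP in the gas phase (between the molecules of the two sides, each as the data set optimised it on its own). The way back has a reverse barrier in electronic energy at B3LYP-D3/TZVP in the gas phase (above the product as the data set optimised it on its own) that comes to 57.8 kcal/mol.

I go through the verdicts one by one. On the position of the saddle point: the blind forecast that the transition state would be central holds: the transition state is central. On the breaking bond: the blind forecast of 1.90 Å for C4-O3 at the transition state is 0.27 Å shorter than the calculated value. On the forming bond: the forecast of 2.10 Å for C4-C2 is 0.27 Å shorter than the calculated value. On the barrier: the blind forecast of 38.0 kcal/mol for the barrier in electronic energy at B3LYP-D3/TZVP in the gas phase (above the reactant as the data set optimised it on its own) lies 14.3 kcal/mol under the calculated value.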